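Here is the step I am stuck on, `C=CC[N:7]=[N+:3]=[N-:2].FC(F)(F)C[C:5]#[CH:8]>>C=CC[n:7]1[n:3][n:2][cH:8][c:5]1CC(F)(F)F`: how high is its barrier, and what does its transition state look like?

On seeing the structures the forecaster thought that bending the two molecules would carry a large cost and that bond formation would repay it only in part. Keep that thought in mind while we read your drawing. As drawn, from left to right, this step is a 1,3-dipolar cycloaddition of an azide to an alkyne. Partner A is `C=CC[N:7]=[N+:3]=[N-:2]`, which bears N2, N3 and N7, and partner B is `[CH:8]#[C:5]CC(F)(F)F`, which bears C5 and C8. In partner A the allyl group sits on N7, and N2 is the terminal nitrogen. In partner B the trifluoroethyl group sits on C5, and C8 carries the hydrogen. Two bonds form, N7-C5 and N2-C8. The product holds a five-membered ring of three nitrogens and two carbons.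

Now follow the forecast a little further, using only the structures. The forecaster reasoned that two unstrained, closed-shell molecules would face a barrier set by that bending cost. It expected the pull of the trifluoroethyl group to polarise the alkyne and to lower the barrier modestly. It reasoned that C8 would then be the more electrophilic end and that N2 would attack it. The forecaster expected N2-C8 to be the shorter of the two forming distances at the transition state. It thought that C5 would be shielded by its substituent and less electrophilic, so that N7-C5 would stay the longer distance. The forecaster concluded that the transition state would be central. Both molecules should already be strongly bent there, and the energy of ring formation should still lie ahead.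

You asked two things, so let us take them in turn, starting with the height and then moving to the shape. For the energies that come next, unless the sentence names something else, read every energy as enthalpy at ωB97M-V/def2-TZVP on geometries from B3LYP-D3(BJ)/def2-SVP in the gas phase and every barrier as measured from the separated molecules. The calculation locates a saddle point with a single imaginary frequency of 428i cm-1. Now take the two partners apart at that saddle point. The electronic distortion energy of partner B at B3LYP-D3(BJ)/def2-SVP in the gas phase, 7.9 kcal/mol, is smaller than that of partner A, 18.9 kcal/mol. The same structure has an electronic interaction energy of -14.5 kcal/mol between the two distorted partners at the transition state at B3LYP-D3(BJ)/def2-SVP in the gas phase.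

How high, then, is the barrier? One set of structures, the saddle point and the minima on both sides as optimised at B3LYP-D3(BJ)/def2-SVP, gives a barrier in enthalpy above the separated molecules in the gas phase of 12.5 kcal/mol at B3LYP-D3(BJ)/def2-SVP, 16.0 kcal/mol at PBE0-D3(BJ)/def2-TZVP, 16.1 kcal/mol at ωB97X-D/def2-SVP, 20.6 kcal/mol at ωB97X-D/def2-TZVP and 18.6 kcal/mol at ωB97M-V/def2-TZVP. The blind forecast of 25.5 kcal/mol for the barrier in enthalpy above the separated molecules at ωB97M-V/def2-TZVP//B3LYP-D3(BJ)/def2-SVP in the gas phase came out 6.9 kcal/mol too high. Beyond the saddle point the path runs on to the product, and the step as a whole comes to a -72.5 kcal/mol reaction energy at ωB97M-V/def2-TZVP//B3LYP-D3(BJ)/def2-SVP in the gas phase, in enthalpy, between the separate, relaxed molecules of the two sides.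

Your second question starts with the distances in the optimised structure. Its saddle point has N7-C5 at 2.20 Å at the transition state. The forecast of 2.30 Å for N7-C5 came out 0.10 Å too long, which counts as a hit. For the other forming bond the computed geometry has N2-C8 at 2.15 Å. The forecast of 2.12 Å for N2-C8 came out 0.03 Å too short, which counts as a hit. To give those distances a yardstick, the finished ring has N7-C5 at 1.36 Å at the product end of the path and N2-C8 at 1.36 Å.

Lengths are only part of the answer, and one convention is needed for the rest: the charges are IAO charges and the bond orders are of Wiberg's kind, in the IAO basis, at B3LYP-D3(BJ)/def2-SVP. The partners carry a net charge of 0.01 e on partner A at the transition state and a net charge of -0.01 e on partner B at the transition state. The forming bonds stand at a bond order of 0.27 for N7-C5 at the transition state and a bond order of 0.31 for N2-C8. Alongside them, the calculation has a bond order of 2.12 for N3-N2 and a bond order of 2.54 for C5-C8. Set against the whole path, N7-C5 stands at 21% of its change in bond order, and N2-C8 stands at 23% of its change in bond order. The two forming bonds have made 22% of their change in bond order on average, and the pair shows a synchronicity of 0.96 at the transition state.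

As to the look of the saddle point, the blind forecast that the transition state would be central does not hold: the transition state is early.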